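Look at these structures, class, as if you had no computer at hand: `COC(=O)C[S:4]C.CC(C)[C:9](=[O:7])[O:1][OH:2]>>COC(=O)C[S@:4](C)=[O:2].CC(C)[C:9]([OH:7])=[O:1]`. The forecaster thought of the sulfur S4 as a nucleophile that would attack the terminal peroxide oxygen O2. The forecaster reasoned that the sulfur lone pair should reach into the antibonding orbital of the weak peroxide bond, and that O1 should depart as that bond breaks.

The step drawn here, read from left to right, is an oxidation of a sulfide or thiophene at sulfur by a peracid. Partner A is `COC(=O)C[S:4]C`, which bears S4, and partner B is `CC(C)[C:9](=[O:7])[O:1][OH:2]`, which bears O1, O2, H2, O7 and C9.

How high should the climb be? To the forecaster, the ester group beside S4 should make the sulfur slightly less nucleophilic. The isopropyl group should make the peracid a slightly poorer oxidant. The forecaster reasoned that both effects should push the barrier toward the upper part of the usual range for this class. The forecaster expected the step to stay facile, since sulfur should be soft and polarizable and the peroxide bond should be weak.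

And what should the saddle point look like? The forecaster pictured an early transition state. The forming bond S4-O2 should still be long, and the peroxide bond should only be stretched. H2 should stay essentially bonded to O2, with only a slight elongation toward O7. The proton should complete its move only beyond the transition state.

Now open the calculation. It locates a saddle point with a single imaginary frequency of 315i cm-1. Take the new sulfur-oxygen contact. The path ends with S4-O2 measuring 1.52 Å at the product end of the path, and the saddle point has S4-O2 measuring 2.13 Å at the transition state. The forecast of 2.05 Å for S4-O2 came out 0.08 Å too short, which counts as a hit.

What about the hydrogen? The path starts from O2-H2 measuring 0.99 Å at the reactant end of the path and arrives at O2-H2 measuring 1.01 Å at the transition state. The forecast of 1.02 Å for O2-H2 came out 0.01 Å too long, which counts as a hit.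

The peroxide bond comes next, starting from O2-O1 measuring 1.43 Å at the reactant end of the path and arriving at O2-O1 measuring 1.86 Å at the transition state. The carbonyl oxygen waits across a gap, with H2-O7 measuring 1.67 Å.

You now need a second yardstick. Here is the convention: by bond order is meant the Wiberg bond order in the IAO basis, by charge the IAO charge, at B3LYP-D3(BJ)/def2-SVP. How far has each bond come? S4-O2 stands at 39% of its change in bond order at the transition state, and O2-O1 stands at 50% of its change in bond order. On the hydrogen's side, H2-O7 stands at 15% of its change in bond order, and O2-H2 stands at 6% of its change in bond order. The four forming and breaking bonds have made 28% of their change in bond order on average. The blind forecast that the transition state would be early holds: this is an early transition state.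

What happens along the whole path? Along the path the bonds change in one stage. Along the path O2-H2 lags behind S4-O2, and along the path O2-O1 changes before O2-H2. Along the path H2-O7 and O2-H2 change together.

Which motions carry the imaginary mode? Of the stretching of the four forming and breaking bonds in the imaginary mode, S4-O2 makes up 51%, and of the stretching of the four forming and breaking bonds in the imaginary mode, O2-O1 makes up 46%.

Where does the charge go? Partner A has given up 0.46 e of charge at the transition state, and partner B has taken up 0.46 e of charge at the transition state. The sulfur begins with 0.14 e on S4 at the reactant end of the path and arrives at 0.45 e on S4 at the transition state.

Now for the energies. The level is M06-2X/def2-TZVP//B3LYP-D3(BJ)/def2-SVP in the gas phase and the energies are given in electronic energy, unless something else is named; a barrier is counted from the separated molecules. The step as a whole comes with a -42.6 kcal/mol reaction energy in electronic energy between the separate, relaxed molecules of the two sides at M06-2X/def2-TZVP//B3LYP-D3(BJ)/def2-SVP in the gas phase.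

What does it cost to bring each molecule to its saddle-point shape? The electronic distortion energy of partner A at B3LYP-D3(BJ)/def2-SVP in the gas phase, 0.9 kcal/mol, is smaller than that of partner B, 26.9 kcal/mol. Against that stands an electronic interaction energy of -25.6 kcal/mol between the two distorted partners at the transition state at B3LYP-D3(BJ)/def2-SVP in the gas phase. The 0.9 kcal/mol of electronic energy to distort partner A, the 26.9 kcal/mol of electronic energy to distort partner B and the electronic interaction energy of -25.6 kcal/mol between them add up to the barrier of 2.2 kcal/mol in electronic energy above the separated molecules at B3LYP-D3(BJ)/def2-SVP in the gas phase.

And the height of the barrier? The calculation then gives an 18.0 kcal/mol barrier in electronic energy above the separated molecules at M06-2X/def2-TZVP//B3LYP-D3(BJ)/def2-SVP in the gas phase. The blind forecast of 15.5 kcal/mol for the barrier in electronic energy above the separated molecules at M06-2X/def2-TZVP//B3LYP-D3(BJ)/def2-SVP in the gas phase came out 2.5 kcal/mol too low. M06-2X/def2-TZVP puts this step's barrier too high: on the same geometries ωB97M-V/def2-TZVP gives 14.8 kcal/mol.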